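I start with the drawing: `O=[C:7]=[C:8](Cl)Cl.CC[C:2]#[CH:5]>>CC[C:2]1=[CH:5][C:8](Cl)(Cl)[C:7]1=O`. C8 carries two chlorine atoms and stands next to C7, and C7 carries the oxygen. On the other molecule, C2 bears the ethyl group and C5 bears one hydrogen. C2-C5 is drawn triple on the left and double on the right. C8-C5 and C7-C2 are the two bonds that form. C8-C7 drops to a single bond. The product carries a four-membered ring. The step drawn here, read from left to right, is a [2+2] cycloaddition of a ketene with an alkyne to a cyclobutenone.

I have two questions now. How high is the barrier of this step? And how far does that figure move when I change the kind of energy, the level or the medium?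

I fix my reference before I quote anything. The setting, unless another is named: electronic energy, ωB97M-V/def2-TZVP//B3LYP-D3(BJ)/def2-SVP, the gas phase, with a barrier measured from the separated molecules. With that settled, the calculation finds a barrier that comes to 18.9 kcal/mol in electronic energy above the separated molecules at ωB97M-V/def2-TZVP//B3LYP-D3(BJ)/def2-SVP in the gas phase.

Now I go through the kinds of energy one at a time. Zero-point energy is the energy that molecular vibrations retain in their lowest state. With it included, I have a barrier that comes to 19.2 kcal/mol in electronic energy with zero-point energy above the separated molecules at ωB97M-V/def2-TZVP//B3LYP-D3(BJ)/def2-SVP in the gas phase. Enthalpy comes next, and I write down a barrier that comes to 18.7 kcal/mol in enthalpy above the separated molecules at ωB97M-V/def2-TZVP//B3LYP-D3(BJ)/def2-SVP in the gas phase. Then free energy, harmonic treatment first, where I reach a barrier that comes to 31.5 kcal/mol in free energy (harmonic, 1 atm) above the separated molecules at ωB97M-V/def2-TZVP//B3LYP-D3(BJ)/def2-SVP in the gas phase. I now change only the treatment of the low modes, and I get a barrier that comes to 32.1 kcal/mol in free energy (low modes after Grimme, 1 atm) above the separated molecules at ωB97M-V/def2-TZVP//B3LYP-D3(BJ)/def2-SVP in the gas phase. The standard state is the last switch. With the low modes after Grimme, I land on a barrier that comes to 30.2 kcal/mol in free energy (low modes after Grimme, 1 M) above the separated molecules at ωB97M-V/def2-TZVP//B3LYP-D3(BJ)/def2-SVP in the gas phase. Back on the harmonic treatment, I land on a barrier that comes to 29.6 kcal/mol in free energy (harmonic, 1 M) above the separated molecules at ωB97M-V/def2-TZVP//B3LYP-D3(BJ)/def2-SVP in the gas phase.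

I keep the geometries now and change the method on them. Level after level on the same structures (the saddle point and the minima on both sides, from B3LYP-D3(BJ)/def2-SVP), the barrier in electronic energy above the separated molecules in the gas phase reads 11.7 kcal/mol at B3LYP-D3(BJ)/def2-SVP, 17.1 kcal/mol at B3LYP/6-31G(d), 9.9 kcal/mol at B3LYP-D3(BJ)/6-31G(d), 8.4 kcal/mol at PBE0-D3(BJ)/def2-SVP and 18.9 kcal/mol at ωB97M-V/def2-TZVP. I take the shifts against the level of the geometry, one at a time. First, going from B3LYP-D3(BJ)/def2-SVP to B3LYP/6-31G(d)//B3LYP-D3(BJ)/def2-SVP, in electronic energy in the gas phase, raises the barrier, counted from the separated molecules, by 5.4 kcal/mol. Second, going from B3LYP-D3(BJ)/def2-SVP to B3LYP-D3(BJ)/6-31G(d)//B3LYP-D3(BJ)/def2-SVP, in electronic energy in the gas phase, lowers the barrier, counted from the separated molecules, by 1.8 kcal/mol. Third, going from B3LYP-D3(BJ)/def2-SVP to PBE0-D3(BJ)/def2-SVP//B3LYP-D3(BJ)/def2-SVP, in electronic energy in the gas phase, lowers the barrier, counted from the separated molecules, by 3.3 kcal/mol.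

Last comes the medium, with four solvent shifts to place. I note that going from the gas phase to a conductor-like polarizable continuum model of toluene at B3LYP-D3(BJ)/def2-SVP, in electronic energy, lowers the barrier, counted from the separated molecules, by 1.6 kcal/mol. Then going from the gas phase to the SMD (solvation model based on density) continuum model of toluene at B3LYP-D3(BJ)/def2-SVP, in electronic energy, lowers the barrier, counted from the separated molecules, by 1.8 kcal/mol. Also, going from the gas phase to a conductor-like polarizable continuum model of acetonitrile at B3LYP-D3(BJ)/def2-SVP, in electronic energy, lowers the barrier, counted from the separated molecules, by 3.2 kcal/mol. Finally, going from the gas phase to the SMD (solvation model based on density) continuum model of acetonitrile at B3LYP-D3(BJ)/def2-SVP, in electronic energy, lowers the barrier, counted from the separated molecules, by 3.7 kcal/mol.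

Where does the step end? The step has a -52.8 kcal/mol reaction energy in electronic energy between the minima at the two ends of the path at B3LYP-D3(BJ)/def2-SVP in the gas phase. It shows a -52.6 kcal/mol reaction energy in electronic energy between the minima at the two ends of the path at ωB97M-V/def2-TZVP//B3LYP-D3(BJ)/def2-SVP in the gas phase.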